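`C[Si-:3](C)[S@@H+:9]CCc1cc(F)cc(F)c1`

Si3-H9 has to be made and S9-H9 has to be broken in `C[Si-:3](C)[S@@H+:9]CCc1cc(F)cc(F)c1>>C[SiH:3](C)[S:9]CCc1cc(F)cc(F)c1`. As drawn, from left to right, this step is a shift of a hydrogen from sulfur to silicon in the Lewis adduct of a silylene with a single thiol molecule, the second half of the insertion into the S-H bond, computed in the gas phase.

How many molecules take part? One stands on each side of the arrow, and the two are isomers.

What is the molecule on the left? Si3 carries two methyl groups, is bonded to S9 and bears a formal negative charge. S9 bears a formal positive charge and has three neighbours: Si3, H9 and a chain of two methylene groups. The drawing gives S9 a defined configuration. The chain ends on a benzene ring with two fluorine atoms, each meta to the point of attachment.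

What is the molecule on the right? It is neutral, with no formal charge on any atom. Si3 has four neighbours: two methyl carbons, S9 and the former H9. S9 has two neighbours, Si3 and the chain.

Where does hydrogen stand at the reacting atoms? On the left, H9 is the one hydrogen on S9, and Si3 holds none. On the right, S9 holds none, and H9 is the one hydrogen on Si3.

By reaction energy is meant the difference between the reactant and the product, each at its lowest located minimum; the energies are electronic, in the gas phase; one set of geometries, optimised at B3LYP-D3(BJ)/def2-SVP, serves both levels.

This step's reaction energy reads -54.7 kcal/mol at B3LYP-D3(BJ)/def2-SVP and -56.2 kcal/mol at ωB97M-V/def2-TZVP: a shift of -1.5 kcal/mol.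

In this class, with 141 steps counted, shifts run from -2.5 kcal/mol to -0.9 kcal/mol in eight cases of ten, with a median of -1.7 kcal/mol; this step, one of those counted, lies inside that span.

On a further step of the class, its reaction energy at B3LYP-D3(BJ)/def2-SVP less 1.7 kcal/mol stands for the one at ωB97M-V/def2-TZVP, with a margin of 0.8 kcal/mol, that span's farthest reach from its median; such a margin covers the move from one level to the other and says nothing of the error left at the second.

Applied to this step, the rule turns -54.7 kcal/mol into -56.4 kcal/mol (less 1.7 kcal/mol); at ωB97M-V/def2-TZVP the calculation gives -56.2 kcal/mol; the difference, 0.2 kcal/mol, is inside the margin; taken over unchanged, the value at B3LYP-D3(BJ)/def2-SVP would lie 1.5 kcal/mol from the one at ωB97M-V/def2-TZVP.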